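Student: How high is the barrier when the methylamino nitrogen of `CNCC(N)=C=O` moves over to the ketene carbon, and what does the transition state look like?

Tutor: Let us begin as a forecaster did who saw only the drawn structures. The forecaster pictured a migration of the amine nitrogen within one molecule. Here is what the drawing itself says, in the labelled reaction `C[NH:3][CH2:7][C:8](N)=[C:6]=[O:9]>>C[NH:3][C:6](=[O:9])[C:8](N)=[CH2:7]`. N3 is bonded to the methylene carbon C7, C7 to C8, and C8 to the ketene carbon C6, which carries O9. In the product `[CH2:7]=[C:8](N)[C:6](=[O:9])[NH:3]C` the N3-C6 bond is new and the C7-N3 bond is lost. C8-C6 drops to a single bond and C7-C8 rises to a double bond. The reacting atoms N3, C7, C8 and C6 form a ring of four atoms at the transition state.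

From there the forecaster reasoned toward the barrier. It thought that the lone pair on the nitrogen should attack the ketene carbon readily, and that the amino group on C8 should help. The forecaster judged the product to be the more stable side. Against this, it reasoned that bridging two carbons across so small a ring would cost energy, that the approach to the ketene carbon would be awkward, and that the carbon-nitrogen single bond to be cut would have nothing to activate it as a leaving group. The forecaster concluded that the barrier should be real yet surmountable.

On the geometry, the forecaster argued that making the new bond should be the easy part and cutting the old one the hard part, so that the nitrogen would approach the ketene carbon while the old bond was still little stretched. It also thought that the energy released would pull the saddle point toward the reactant side. Weighing the two, the forecaster expected a central transition state, with the breaking bond somewhat longer than the forming one.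

Now to the calculation, starting with the geometry. The optimised saddle point has an N3-C6 distance of 1.55 Å at the transition state. For this forming bond, the forecast of 1.85 Å for N3-C6 was 0.30 Å too long. The bond that is given up stands at a C7-N3 distance of 1.45 Å at the reactant end of the path, and the saddle point shows a C7-N3 distance of 1.89 Å at the transition state. The forecast of 1.95 Å for C7-N3 was 0.06 Å too long, which counts as a hit.

How far have the two bonds come? A word on definitions: the charges are IAO charges and the bond orders are of Wiberg's kind, in the IAO basis, at B3LYP-D3(BJ)/def2-SVP. By this measure N3-C6 has made 66% of its change in bond order at the transition state, and C7-N3 has made 44% of its change in bond order. In the same count, the two forming and breaking bonds have made 55% of their change in bond order on average. As to where the saddle point lies, the blind forecast that the transition state would be central holds: this is a central transition state.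

Your question about the height remains. The convention is this: the level is ωB97M-V/def2-TZVP//B3LYP-D3(BJ)/def2-SVP in the gas phase and the energies are given in electronic energy, unless something else is named; a barrier is counted from the minimum at the reactant end of the path. The climb from the ketene comes out as a 35.3 kcal/mol barrier in electronic energy above the minimum at the reactant end of the path at ωB97M-V/def2-TZVP//B3LYP-D3(BJ)/def2-SVP in the gas phase. On that height, the blind forecast of 38.0 kcal/mol for the barrier in electronic energy above the minimum at the reactant end of the path at ωB97M-V/def2-TZVP//B3LYP-D3(BJ)/def2-SVP in the gas phase was 2.7 kcal/mol too high.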